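The structures as drawn carry the groups at the reacting atoms: `[CH3:5][OH:9].CC(C)(c1cccc(F)c1)[CH:8]=[O:1]>>[CH2:5]=[O:9].CC(C)(c1cccc(F)c1)[CH2:8][OH:1]`. As drawn, from left to right, this step is an uncatalysed transfer of two hydrogens from an alcohol to a carbonyl group.

What is the alcohol? It is methanol, `[CH3:5][OH:9]`. C5 carries three hydrogens, H5 among them, and a single bond to O9. O9 carries H9. The molecule has a methyl carbon and a hydroxyl group and nothing beyond them.

What is the carbonyl partner? It is the aldehyde `CC(C)([CH:8]=[O:1])c1cccc(F)c1`. C8 is double-bonded to O1 and carries one hydrogen of its own, and O1 is bonded to C8 alone. Next to C8 stands a quaternary carbon, which bears no hydrogen. That carbon holds two methyl groups and a six-membered benzene ring, and the ring has a fluorine meta to the quaternary carbon. The quaternary carbon, its methyl groups and the ring are the same on both sides of the reaction.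

Which bonds change? Two bonds break: H5-C5 at the methanol carbon and O9-H9 at the methanol oxygen. Two bonds form: H5-C8 and H9-O1. H5 passes from C5 to C8, and H9 passes from O9 to O1. C5-O9 rises to a double bond, and C8-O1 drops to a single bond.

What stands on the right? One product is formaldehyde, `[CH2:5]=[O:9]`, with two hydrogens on C5. The other is the primary alcohol `CC(C)([CH2:8][OH:1])c1cccc(F)c1`, in which C8 bears two hydrogens, the former H5 among them, and O1 bears the former H9.

On geometries from B3LYP-D3(BJ)/def2-SVP throughout: electronic energies in the gas phase, with barriers from the separated molecules. The barrier of this step: 26.4 kcal/mol at B3LYP/def2-SVP; 21.6 kcal/mol at B3LYP-D3(BJ)/def2-SVP; the move, -4.8 kcal/mol. For that change the class's median is -5.2 kcal/mol over 51 steps computed alike; eight of ten lie between -6.9 kcal/mol and -4.1 kcal/mol; this step lies inside that span. What to allow for on a next step of this class computed alike: 1.7 kcal/mol around the barrier at B3LYP/def2-SVP with the class's median added, as in eight of ten or more of these steps. On this step itself 26.4 kcal/mol with the median added gives 21.2 kcal/mol, 0.4 kcal/mol from the 21.6 kcal/mol at B3LYP-D3(BJ)/def2-SVP: within that allowance; with nothing added the two barriers lie 4.8 kcal/mol apart; this step is one of the 51 steps counted. With the geometries unchanged, a better level, ωB97M-V/def2-TZVP, gives this step a barrier of 30.6 kcal/mol.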